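`CC[C:1]#[N+:8][C-:5](C)[CH:2]=[CH2:7]`

An ethyl group sits on C1, the carbon at the end of the triple bond to N8. On the other side of N8 stands C5, which carries the formal negative charge, next to the formal positive charge on N8. C5 also holds a methyl group and a vinyl group, and that vinyl group is made up of C2 and its methylene end, C7. The reaction as drawn is `CC[C:1]#[N+:8][C-:5](C)[CH:2]=[CH2:7]>>CC[C:1]1=[N:8][C:5](C)=[CH:2][CH2:7]1`. C7 has to reach C1, so a five-membered ring closes through C1, N8, C5, C2 and C7. C1-C7 is the new bond. C5-C2 rises to a double bond, C2-C7 drops to a single bond, and C1-N8 drops from a triple to a double bond. The drawn product carries no formal charges.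

The step drawn here, read from left to right, is a 1,5-electrocyclisation of a C-vinyl nitrile ylide.

For anyone planning this ring closure, two questions are open. How high is the barrier, and how much does that number differ from one level to another? The saddle point and the minima on both sides were optimised at B3LYP-D3(BJ)/def2-SVP, and every other level here is a single point on those geometries. Here the level is B3LYP-D3(BJ)/def2-SVP in the gas phase, energies are told in electronic energy and a barrier is measured from the reactant at its lowest located minimum, save where something else is named.

For the ring closure, the calculation finds a 12.3 kcal/mol barrier at B3LYP-D3(BJ)/def2-SVP in the gas phase, in electronic energy, above the reactant at its lowest located minimum. The step as a whole comes out with a -43.0 kcal/mol reaction energy at B3LYP-D3(BJ)/def2-SVP in the gas phase, in electronic energy, between the reactant and the product, each at its lowest located minimum.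

Now the other levels, one at a time, beginning with a 12.9 kcal/mol barrier at B3LYP/6-31G(d)//B3LYP-D3(BJ)/def2-SVP in the gas phase, in electronic energy, above the reactant at its lowest located minimum. The same single point carries a -43.9 kcal/mol reaction energy at B3LYP/6-31G(d)//B3LYP-D3(BJ)/def2-SVP in the gas phase, in electronic energy, between the reactant and the product, each at its lowest located minimum. For this ring closure, in electronic energy in the gas phase, the change from B3LYP-D3(BJ)/def2-SVP to B3LYP/6-31G(d)//B3LYP-D3(BJ)/def2-SVP moves the barrier, counted from the reactant at its lowest located minimum, by 0.6 kcal/mol: the two values count as about the same.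

Keeping that basis set, the next level brings an 11.0 kcal/mol barrier at B3LYP-D3(BJ)/6-31G(d)//B3LYP-D3(BJ)/def2-SVP in the gas phase, in electronic energy, above the reactant at its lowest located minimum. Its figure for the whole step is a -45.3 kcal/mol reaction energy at B3LYP-D3(BJ)/6-31G(d)//B3LYP-D3(BJ)/def2-SVP in the gas phase, in electronic energy, between the reactant and the product, each at its lowest located minimum. Set beside the starting value, in electronic energy in the gas phase, the change from B3LYP-D3(BJ)/def2-SVP to B3LYP-D3(BJ)/6-31G(d)//B3LYP-D3(BJ)/def2-SVP lowers the barrier, counted from the reactant at its lowest located minimum, by 1.3 kcal/mol.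

What does a different functional on that basis set give? The calculation has an 11.8 kcal/mol barrier at M06-2X/6-31G(d)//B3LYP-D3(BJ)/def2-SVP in the gas phase, in electronic energy, above the reactant at its lowest located minimum, along with a -51.6 kcal/mol reaction energy at M06-2X/6-31G(d)//B3LYP-D3(BJ)/def2-SVP in the gas phase, in electronic energy, between the reactant and the product, each at its lowest located minimum. On the same ring closure, in electronic energy in the gas phase, the change from B3LYP-D3(BJ)/def2-SVP to M06-2X/6-31G(d)//B3LYP-D3(BJ)/def2-SVP moves the barrier, counted from the reactant at its lowest located minimum, by 0.5 kcal/mol: the two values count as about the same.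

A third functional remains, on two basis sets. On the basis set of the optimisation, the ring closure shows an 11.5 kcal/mol barrier at PBE0-D3(BJ)/def2-SVP//B3LYP-D3(BJ)/def2-SVP in the gas phase, in electronic energy, above the reactant at its lowest located minimum. The step as a whole shows a -49.8 kcal/mol reaction energy at PBE0-D3(BJ)/def2-SVP//B3LYP-D3(BJ)/def2-SVP in the gas phase, in electronic energy, between the reactant and the product, each at its lowest located minimum. For this pair of levels, in electronic energy in the gas phase, the change from B3LYP-D3(BJ)/def2-SVP to PBE0-D3(BJ)/def2-SVP//B3LYP-D3(BJ)/def2-SVP moves the barrier, counted from the reactant at its lowest located minimum, by 0.8 kcal/mol: the two values count as about the same.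

The final level keeps that functional and changes the basis set, which brings a 10.7 kcal/mol barrier at PBE0-D3(BJ)/def2-TZVP//B3LYP-D3(BJ)/def2-SVP in the gas phase, in electronic energy, above the reactant at its lowest located minimum. The whole step stands at a -49.1 kcal/mol reaction energy at PBE0-D3(BJ)/def2-TZVP//B3LYP-D3(BJ)/def2-SVP in the gas phase, in electronic energy, between the reactant and the product, each at its lowest located minimum. For the ring closure on this closing pair, in electronic energy in the gas phase, the change from B3LYP-D3(BJ)/def2-SVP to PBE0-D3(BJ)/def2-TZVP//B3LYP-D3(BJ)/def2-SVP lowers the barrier, counted from the reactant at its lowest located minimum, by 1.6 kcal/mol.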